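The sulfur-bearing ring with its carbonyl groups, the carbon-carbon double bond beside it, the benzene ring, the ether oxygen and the pyridine ring all keep their form on both sides of this step. Here is the molecule you are looking at: `O=C1NC(=O)/C(=C/c2ccc(O[CH2:4][CH:2]3[CH2:8][CH2:3][N:5]([c:7]4nccc[cH:1]4)[CH2:6][CH2:9]3)cc2)S1`. No bond forms or breaks: this is a piperidine ring moving out of its chair. Follow the labels around that ring and you pass N5, C3, C8, C2, C9 and C6, then return to N5. Behind both energies and geometries stands a neural network potential named OrbMol v2. Now look at what hangs on the ring. At C2 sits C4, a methylene group that leads through oxygen to the benzene ring and on to the far end of the molecule. At N5 sits C7, the pyridine carbon that carries C1 on one side and a ring nitrogen on the other. These substituents stand at opposite ends of the ring, with C8 and C3 along one edge and C9 and C6 along the other. Where does C4 point at the start? C4 on C2 is equatorial in the starting chair. Which shapes does the ring pass between? The two minima are a chair and a twist-boat. What happens at the nitrogen, which the drawing leaves open? The angle sum at N5 moves from about 350° through 359° in the transition state to about 360°. What does the pyridine ring do meanwhile? The group joined through N5-C7 turns as well. At the transition state the twist about N5-C7 (zero when flat) comes to about 5°. How deep is the fold along the way? The total pucker of the ring reads 0.62 Å at the saddle, against 0.55 Å in the chair and 0.75 Å in the twist-boat. Now turn to the energies of the journey. Barriers count from the first minimum, in gas-phase electronic energy. You climb to a saddle point 6.0 kcal/mol above the start. The path was traced from a single initial conformer. Counted from the start, the final form is 3.4 kcal/mol higher. The potential approximates ωB97M-V/def2-TZVPD. The twist-boat faces a barrier of 2.6 kcal/mol for the way back. The step ends before the inverted chair, which was not computed.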